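`CC(C)(C)O[C:9]1=[CH:6][CH2:3][N:5]=[N:4][C@@H:2]1C`

A tert-butoxy group sits on C9 through its oxygen, and C9 carries the ring double bond to C6. Next to C9 stands C2, which bears a methyl group and one hydrogen and is bonded to N4. N4 is double-bonded to N5, and N5 is bonded to C3, a methylene carbon that is bonded to C6. The ring of `C[C@H]1N=NCC=C1OC(C)(C)C` has six members. Drawn from left to right, the whole step is `CC(C)(C)O[C:9]1=[CH:6][CH2:3][N:5]=[N:4][C@@H:2]1C>>CC(C)(C)O/[C:9](=[CH:2]/C)[CH:6]=[CH2:3].[N:4]#[N:5]`.

As drawn, from left to right, this step is a retro-Diels-Alder loss of dinitrogen from a 3,6-dihydropyridazine to a diene.

Two bonds break, C2-N4 and C3-N5. C2-C9 and C6-C3 each rise to a double bond, C9-C6 drops to a single bond, and N5-N4 ends as the triple bond of the lost nitrogen.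

The forecaster reasoned that dinitrogen was enormously stable and that a conjugated diene would form as well. It reasoned that the oxygen lone pair on the new diene would add a further gain. The forecaster expected a strongly negative reaction energy from all this. For the climb, the forecaster argued that the step was an allowed six-electron process. It reasoned that the ring would already hold the atoms in the right arrangement. It thought that the methyl group on C2 and the oxygen on C9 should both help. The forecaster judged that rings of this kind should lose nitrogen on mild heating. It concluded that the barrier should stay short of the height of an unactivated case.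

For the numbers that come next, barriers are counted from the reactant at its lowest located minimum; unless something else is named they are given in electronic energy, in the gas phase, at ωB97M-V/def2-TZVP//B3LYP-D3(BJ)/def2-SVP.

The calculation puts the saddle point at a 17.0 kcal/mol barrier in electronic energy above the reactant at its lowest located minimum at ωB97M-V/def2-TZVP//B3LYP-D3(BJ)/def2-SVP in the gas phase. For the height of the climb, the blind forecast of 30.0 kcal/mol for the barrier in electronic energy above the reactant at its lowest located minimum at ωB97M-V/def2-TZVP//B3LYP-D3(BJ)/def2-SVP in the gas phase came out 13.0 kcal/mol too high.

The minimum at the reactant end of the path is a second starting point. From there the calculation has a 14.5 kcal/mol barrier in electronic energy above the minimum at the reactant end of the path at ωB97M-V/def2-TZVP//B3LYP-D3(BJ)/def2-SVP in the gas phase.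

Now keep the geometries and change the level. The barrier in electronic energy above the reactant at its lowest located minimum in the gas phase, always with the saddle point and the minima on both sides as optimised at B3LYP-D3(BJ)/def2-SVP, comes to 13.7 kcal/mol at B3LYP-D3(BJ)/def2-SVP, 12.6 kcal/mol at B3LYP-D3(BJ)/6-31G(d), 11.9 kcal/mol at B3LYP-D3(BJ)/def2-TZVP and 17.0 kcal/mol at ωB97M-V/def2-TZVP.

Each change can be read against the geometry's own level. In electronic energy in the gas phase, the change from B3LYP-D3(BJ)/def2-SVP to B3LYP-D3(BJ)/6-31G(d)//B3LYP-D3(BJ)/def2-SVP lowers the barrier, counted from the reactant at its lowest located minimum, by 1.1 kcal/mol. In electronic energy in the gas phase, the change from B3LYP-D3(BJ)/def2-SVP to B3LYP-D3(BJ)/def2-TZVP//B3LYP-D3(BJ)/def2-SVP lowers the barrier, counted from the reactant at its lowest located minimum, by 1.9 kcal/mol.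

Solvent comes last. Going from the gas phase to a conductor-like polarizable continuum model of acetonitrile at B3LYP-D3(BJ)/def2-SVP, in electronic energy, raises the barrier, counted from the reactant at its lowest located minimum, by 1.7 kcal/mol, and going from the gas phase to the SMD (solvation model based on density) continuum model of acetonitrile at B3LYP-D3(BJ)/def2-SVP, in electronic energy, raises the barrier, counted from the reactant at its lowest located minimum, by 2.5 kcal/mol. The second solvent gets both models as well. Going from the gas phase to a conductor-like polarizable continuum model of toluene at B3LYP-D3(BJ)/def2-SVP, in electronic energy, moves the barrier, counted from the reactant at its lowest located minimum, by 1.0 kcal/mol, which counts as about the same, and going from the gas phase to the SMD (solvation model based on density) continuum model of toluene at B3LYP-D3(BJ)/def2-SVP, in electronic energy, raises the barrier, counted from the reactant at its lowest located minimum, by 1.5 kcal/mol.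

What remains is where the step leads. The calculation reaches a reaction energy of -35.6 kcal/mol in electronic energy between the minima at the two ends of the path at ωB97M-V/def2-TZVP//B3LYP-D3(BJ)/def2-SVP in the gas phase. It also has a reaction energy of -31.1 kcal/mol in electronic energy between the minima at the two ends of the path at B3LYP-D3(BJ)/def2-SVP in the gas phase. The step delivers a reaction energy of -34.6 kcal/mol in electronic energy between the separate, relaxed molecules of the two sides at ωB97M-V/def2-TZVP//B3LYP-D3(BJ)/def2-SVP in the gas phase. The blind forecast of -47.0 kcal/mol for the reaction energy in electronic energy between the separate, relaxed molecules of the two sides at ωB97M-V/def2-TZVP//B3LYP-D3(BJ)/def2-SVP in the gas phase came out 12.4 kcal/mol too low.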